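Let us start with what the drawing tells us. The reactant is `CNC(=O)[C@H:6]([CH2:3][CH:8]=[CH2:5])[CH:7]=[CH2:4]`. C6 is a stereocentre that carries three carbon groups: the carbonyl carbon of the N-methyl amide, the vinyl group C7 to C4, and the allyl group that runs C3, C8, C5. Both alkenes end in a methylene, C4 on one side and C5 on the other. The amide is attached to C6 and to none of the other reacting atoms.

Now we follow the bonds toward the product, `CNC(=O)/[CH:6]=[CH:7]/[CH2:4][CH2:5][CH:8]=[CH2:3]`. C5-C4 forms between the two methylene ends. C3-C6 breaks, which frees the allyl group from the stereocentre. C6-C7 rises to a double bond, and that new alkene stands next to the amide carbonyl. C8-C3 rises to a double bond as well, and C3 becomes the new terminal methylene. C5-C8 drops to a single bond, and C7-C4 drops to a single bond. At the saddle point the reacting atoms form a ring of six atoms, and the calculation finds it as a chair.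

The geometries, the saddle point's and those of the minima on either side, come from B3LYP-D3(BJ)/def2-SVP in the gas phase; every other level we write up is a single point on them. Before any energy goes on the board we fix our convention: energies are given in electronic energy at B3LYP-D3(BJ)/def2-SVP in the gas phase, unless something else is named, and a barrier is counted from the reactant at its lowest located minimum.

Two questions are open. How high is the climb for this step? And how differently does the number print when another level looks at the same structures?

For the climb itself, on the geometries optimised at B3LYP-D3(BJ)/def2-SVP, the saddle point's and those of the minima on both sides, the barrier in electronic energy above the reactant at its lowest located minimum in the gas phase comes to 30.2 kcal/mol at B3LYP-D3(BJ)/def2-SVP, 29.6 kcal/mol at B3LYP-D3(BJ)/6-31G(d), 29.5 kcal/mol at B3LYP-D3(BJ)/def2-TZVP, 34.2 kcal/mol at M06-2X/6-31G(d) and 36.5 kcal/mol at ωB97X-D/6-311+G(d,p).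

Next we ask where the product lies against the reactant. At the geometry's own level we find a -1.7 kcal/mol reaction energy in electronic energy between the separate, relaxed molecules of the two sides at B3LYP-D3(BJ)/def2-SVP in the gas phase. With the next basis set we write a -1.9 kcal/mol reaction energy in electronic energy between the separate, relaxed molecules of the two sides at B3LYP-D3(BJ)/6-31G(d)//B3LYP-D3(BJ)/def2-SVP in the gas phase. Then comes a -2.2 kcal/mol reaction energy in electronic energy between the separate, relaxed molecules of the two sides at B3LYP-D3(BJ)/def2-TZVP//B3LYP-D3(BJ)/def2-SVP in the gas phase. The fourth entry on the board is a -0.9 kcal/mol reaction energy in electronic energy between the separate, relaxed molecules of the two sides at M06-2X/6-31G(d)//B3LYP-D3(BJ)/def2-SVP in the gas phase. The fifth is a -1.6 kcal/mol reaction energy in electronic energy between the separate, relaxed molecules of the two sides at ωB97X-D/6-311+G(d,p)//B3LYP-D3(BJ)/def2-SVP in the gas phase.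

Now the shifts of the barrier, in the same order of levels. Set against B3LYP-D3(BJ)/def2-SVP, B3LYP-D3(BJ)/6-31G(d)//B3LYP-D3(BJ)/def2-SVP moves the barrier, counted from the reactant at its lowest located minimum, by 0.7 kcal/mol, which counts as about the same, both in electronic energy in the gas phase. Set against B3LYP-D3(BJ)/def2-SVP, B3LYP-D3(BJ)/def2-TZVP//B3LYP-D3(BJ)/def2-SVP moves the barrier, counted from the reactant at its lowest located minimum, by 0.7 kcal/mol, which counts as about the same, both in electronic energy in the gas phase. Set against B3LYP-D3(BJ)/def2-SVP, M06-2X/6-31G(d)//B3LYP-D3(BJ)/def2-SVP raises the barrier, counted from the reactant at its lowest located minimum, by 4.0 kcal/mol, both in electronic energy in the gas phase. Set against B3LYP-D3(BJ)/def2-SVP, ωB97X-D/6-311+G(d,p)//B3LYP-D3(BJ)/def2-SVP raises the barrier, counted from the reactant at its lowest located minimum, by 6.3 kcal/mol, both in electronic energy in the gas phase.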